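We begin with the groups on and beside the reacting atoms, as drawn: `O=C[C:2]([CH:6]=[CH2:1])=[CH2:4].Clc1ccccc1[CH:5]=[O:3]>>O=C[C:2]1=[CH:6][CH2:1][C@@H:5](c2ccccc2Cl)[O:3][CH2:4]1`. C2 carries the formyl group, is doubly bonded to the methylene end C4 and is singly bonded to C6, which is doubly bonded to the methylene end C1. C5 is the aldehyde carbon of the other molecule and carries the chlorophenyl ring, and O3 is its oxygen. Two bonds form, C1-C5 and C4-O3, so a ring of six atoms closes. In that ring C6-C2 rises to a double bond, while C1-C6, C2-C4 and C5-O3 each drop to a single bond.

The step drawn here, read from left to right, is a hetero-Diels-Alder reaction of a diene with a heterodienophile.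

The forecaster reasoned that the formyl group on C2 would drain electron density from the diene and lower its nucleophilicity. It argued that the chlorine would further deactivate the carbonyl as a carbon electrophile, which is probably mistaken, as a ring chlorine withdraws electron density on balance and should make that carbon more electrophilic. The forecaster expected a barrier above that of an ordinary all-carbon cycloaddition. The forecaster reasoned that two new single bonds would replace two pi bonds, one of them the strong carbonyl pi bond. It expected the new carbon-oxygen single bond to compensate for that pi bond only in part. The forecaster concluded that the step would run downhill by less than its all-carbon counterparts.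

How high is the climb? Here the level is ωB97M-V/def2-TZVP//B3LYP-D3(BJ)/def2-SVP in the gas phase, energies are told in electronic energy and a barrier is measured from the separated molecules, save where something else is named. The path computed for this step runs through the exo saddle point. The calculation finds a barrier of 21.5 kcal/mol at ωB97M-V/def2-TZVP//B3LYP-D3(BJ)/def2-SVP in the gas phase, in electronic energy, above the separated molecules. The blind forecast of 29.0 kcal/mol for the barrier in electronic energy above the separated molecules at ωB97M-V/def2-TZVP//B3LYP-D3(BJ)/def2-SVP in the gas phase came out 7.5 kcal/mol too high.

Yet the count can start elsewhere. The two partners also form a complex. Counting from that complex, the calculation arrives at a barrier of 26.6 kcal/mol at ωB97M-V/def2-TZVP//B3LYP-D3(BJ)/def2-SVP in the gas phase, in electronic energy, above the complex of the two partners. Setting the two zeros side by side, counted from the complex of the two partners the barrier in electronic energy at B3LYP-D3(BJ)/def2-SVP in the gas phase is 6.7 kcal/mol higher than counted from the separated molecules. Keep basis-set superposition in mind: with a double-zeta basis, partners that sit close use each other's basis functions, so the complex and the saddle point both come out a few kcal/mol too low relative to the separated molecules.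

What does the choice of level do? With the saddle point and the minima on both sides kept as optimised at B3LYP-D3(BJ)/def2-SVP, the barrier in electronic energy above the separated molecules in the gas phase comes to 15.8 kcal/mol at B3LYP-D3(BJ)/def2-SVP, 15.2 kcal/mol at B3LYP-D3(BJ)/6-31G(d), 20.4 kcal/mol at M06-2X/def2-TZVP, 21.6 kcal/mol at ωB97X-D/6-311+G(d,p) and 21.5 kcal/mol at ωB97M-V/def2-TZVP. Changing the basis set alone, from B3LYP-D3(BJ)/def2-SVP to B3LYP-D3(BJ)/6-31G(d)//B3LYP-D3(BJ)/def2-SVP the barrier, counted from the separated molecules, moves by 0.6 kcal/mol: the two values count as about the same; both barriers are in electronic energy in the gas phase. Next, from B3LYP-D3(BJ)/def2-SVP to M06-2X/def2-TZVP//B3LYP-D3(BJ)/def2-SVP the barrier, counted from the separated molecules, rises by 4.6 kcal/mol; both barriers are in electronic energy in the gas phase. And for the last of these comparisons, from B3LYP-D3(BJ)/def2-SVP to ωB97X-D/6-311+G(d,p)//B3LYP-D3(BJ)/def2-SVP the barrier, counted from the separated molecules, rises by 5.8 kcal/mol; both barriers are in electronic energy in the gas phase.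

Last we add a continuum around the molecules. Going from the gas phase to a conductor-like polarizable continuum model of acetonitrile at B3LYP-D3(BJ)/def2-SVP, in electronic energy, moves the barrier, counted from the separated molecules, by 0.5 kcal/mol: the two values count as about the same. Staying in that solvent, going from the gas phase to the SMD (solvation model based on density) continuum model of acetonitrile at B3LYP-D3(BJ)/def2-SVP, in electronic energy, moves the barrier, counted from the separated molecules, by 0.1 kcal/mol: the two values count as about the same. Changing the solvent, going from the gas phase to a conductor-like polarizable continuum model of toluene at B3LYP-D3(BJ)/def2-SVP, in electronic energy, moves the barrier, counted from the separated molecules, by 0.3 kcal/mol: the two values count as about the same. Staying in that solvent once again, going from the gas phase to the SMD (solvation model based on density) continuum model of toluene at B3LYP-D3(BJ)/def2-SVP, in electronic energy, moves the barrier, counted from the separated molecules, by 0.3 kcal/mol: the two values count as about the same.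

Where does the step lead? We note a -18.9 kcal/mol reaction energy at B3LYP-D3(BJ)/def2-SVP in the gas phase, in electronic energy, between the minima at the two ends of the path. We also note a -22.0 kcal/mol reaction energy at ωB97M-V/def2-TZVP//B3LYP-D3(BJ)/def2-SVP in the gas phase, in electronic energy, between the minima at the two ends of the path. We write down a -30.5 kcal/mol reaction energy at ωB97M-V/def2-TZVP//B3LYP-D3(BJ)/def2-SVP in the gas phase, in electronic energy, between the separate, relaxed molecules of the two sides. As to the overall energy, the blind forecast of -18.0 kcal/mol for the reaction energy in electronic energy between the separate, relaxed molecules of the two sides at ωB97M-V/def2-TZVP//B3LYP-D3(BJ)/def2-SVP in the gas phase came out 12.5 kcal/mol too high.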